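In `[CH:1]#[N+:9][NH-:6].CO[C@H](C)[CH:8]=[O:3]>>CO[C@H](C)[C@@H:8]1[NH:6][N:9]=[CH:1][O:3]1`, two bonds have to be made, C1-O3 and N6-C8, and no atom leaves either molecule. The step drawn here, read from left to right, is a 1,3-dipolar cycloaddition of a nitrile imine to a carbonyl group. The nitrile imine `[CH:1]#[N+:9][NH-:6]` is a chain of three heavy atoms: C1 carries one hydrogen and a triple bond to N9, N9 carries the formal positive charge, and N6 carries the formal negative charge and one hydrogen. The aldehyde `CO[C@H](C)[CH:8]=[O:3]` has a double bond between C8 and O3; C8 carries one hydrogen, and its neighbour is a stereocentre bearing a methoxy group and a methyl group. The product `CO[C@H](C)[C@@H:8]1[NH:6][N:9]=[CH:1][O:3]1` is an uncharged five-membered ring that runs from O3 through C8, N6, N9 and C1 back to O3. C1-N9 drops to a double bond, and O3-C8 drops to a single bond. In the ring, C8 is a second stereocentre, drawn with one configuration. A reaction energy is the difference between the separate, relaxed molecules of the two sides; one set of geometries, optimised at B3LYP-D3(BJ)/def2-SVP, serves both levels; the comparison is of electronic energies in the gas phase. At B3LYP-D3(BJ)/def2-SVP this step's reaction energy is -53.6 kcal/mol; at B3LYP-D3(BJ)/def2-TZVP it is -48.2 kcal/mol; that is a shift of +5.4 kcal/mol. Among the 67 steps counted for this class, the same change of level shifts the reaction energy by +6.4 kcal/mol in the median, by +5.2 kcal/mol to +7.9 kcal/mol in eight of ten; among those counted, this step lies inside that span. As to a further step of the class, add 6.4 kcal/mol to the value at B3LYP-D3(BJ)/def2-SVP, and the result estimates its reaction energy at B3LYP-D3(BJ)/def2-TZVP, with a margin of 1.5 kcal/mol, as far as that span reaches from the median; such a margin covers the move from one level to the other and says nothing of the error left at the second. Worked on this step, -53.6 kcal/mol plus 6.4 kcal/mol makes -47.2 kcal/mol; at B3LYP-D3(BJ)/def2-TZVP the calculation gives -48.2 kcal/mol; 1.0 kcal/mol apart, inside the margin. On the same geometries the more reliable ωB97M-V/def2-TZVP gives this step a reaction energy of -59.4 kcal/mol.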